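The forecaster could see the structures, the bonds that change, the level, the medium and what was asked. It could see no number of the calculation. The step it faced is `c1coc([C:9](COC/[CH:2]=[CH:4]/[CH:8]=[CH2:1])=[CH2:7])c1>>c1coc([C@@:9]23COC[C@@H:2]2[CH:4]=[CH:8][CH2:1][CH2:7]3)c1`.

The step drawn here, read from left to right, is an intramolecular Diels-Alder reaction.

What do the drawn structures settle? A chain of four carbons, C1, C8, C4 and C2, carries two conjugated double bonds, C1-C8 and C4-C2. A further double bond, C7-C9, has the furan ring on C9. Two methylene groups and an oxygen link C2 to C9. Two bonds form, C1-C7 and C2-C9. C8-C4 rises to a double bond, while C1-C8, C4-C2 and C7-C9 drop to a single bond. The product carries a six-membered carbon ring fused to a five-membered ring that holds the ether oxygen.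

How long should the two new bonds be at the transition state? The forecaster expected the bond between the two terminal methylene carbons to be the more advanced one. It reasoned that C9 would become quaternary and that radical character building there would spread into the furan ring. The forecaster thought that the tether would pull C2 and C9 together and limit the length of that bond. Even so, C2-C9 should still be noticeably longer than C1-C7.

How high should the barrier be? The forecaster judged the alkene to be only weakly activated and the diene to be unsubstituted apart from the tether. It expected the reaction to behave electronically like a plain thermal cycloaddition. The forecaster thought that the tether would reduce the entropic cost but that the flexible chain would still have to be frozen. From these points it reasoned its way to a figure for the barrier.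

Where on the path should the transition state lie? The forecaster expected moderately advanced bond formation in a concerted but asynchronous structure, and it judged the transition state to be central.

Now to the saddle point itself, and first to its geometry. The optimised structure has a single imaginary frequency of 440i cm-1. Its ring fusion is cis. Between the two methylene ends the calculation has C1-C7 at 2.10 Å at the transition state. The forecast of 2.15 Å for C1-C7 is 0.05 Å longer than the calculated value and counts as a hit.

The other new bond, at the quaternary carbon, comes out with C2-C9 at 2.44 Å. The forecast of 2.50 Å for C2-C9 is 0.06 Å longer than the calculated value and counts as a hit. For comparison, the path closes with C1-C7 at 1.53 Å at the product end of the path and C2-C9 at 1.55 Å.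

What does it cost to reach this structure? Unless something else is named, an energy here is a free energy (harmonic, 1 atm) at ωB97M-V/def2-TZVP on geometries from B3LYP-D3(BJ)/def2-SVP in the gas phase, and a barrier is counted from the minimum at the reactant end of the path. With the saddle point and the minima on both sides kept as optimised at B3LYP-D3(BJ)/def2-SVP, the barrier in free energy (harmonic, 1 atm) above the minimum at the reactant end of the path in the gas phase comes to 20.1 kcal/mol at B3LYP-D3(BJ)/def2-SVP, 22.1 kcal/mol at M06-2X/6-31G(d), 24.5 kcal/mol at M06-2X/def2-TZVP, 18.8 kcal/mol at PBE0-D3(BJ)/def2-TZVP and 25.5 kcal/mol at ωB97M-V/def2-TZVP. The blind forecast of 27.0 kcal/mol for the barrier in free energy (harmonic, 1 atm) above the minimum at the reactant end of the path at ωB97M-V/def2-TZVP//B3LYP-D3(BJ)/def2-SVP in the gas phase lies 1.5 kcal/mol over the calculated value and counts as a hit.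

What does the whole step release, and does the medium matter? The calculation assigns the step a -34.2 kcal/mol reaction energy in free energy (harmonic, 1 atm) between the minima at the two ends of the path at ωB97M-V/def2-TZVP//B3LYP-D3(BJ)/def2-SVP in the gas phase. Going from the gas phase to the SMD (solvation model based on density) continuum model of toluene at B3LYP-D3(BJ)/def2-SVP, in electronic energy, moves the barrier, counted from the reactant at its lowest located minimum, by 0.1 kcal/mol, which counts as about the same. Going from the gas phase to the SMD (solvation model based on density) continuum model of acetonitrile at B3LYP-D3(BJ)/def2-SVP, in electronic energy, moves the barrier, counted from the reactant at its lowest located minimum, by 0.1 kcal/mol, which counts as about the same.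

What remains is the look of the transition state. By bond order is meant the Wiberg bond order in the IAO basis, by charge the IAO charge, at B3LYP-D3(BJ)/def2-SVP. The saddle point has C1-C7 with a bond order of 0.45 at the transition state and C2-C9 with a bond order of 0.23. Along the diene chain it has C1-C8 with a bond order of 1.45, C8-C4 with a bond order of 1.37 and C4-C2 with a bond order of 1.54. The alkene stands with C7-C9 with a bond order of 1.42.

How far have the forming bonds come? C1-C7 stands at 45% of its change in bond order, and C2-C9 stands at 24% of its change in bond order. On average the two forming bonds stand at 34% of their change in bond order. The calculation assigns a synchronicity of 0.70 at the transition state. C1-C7 makes up 75% of the stretching of the two forming bonds in the imaginary mode, and C2-C9 makes up 25% of the stretching of the two forming bonds in the imaginary mode. The path has a single stage. The blind forecast that the transition state would be central does not hold: the transition state is early.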